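`C[C@@H]1[C@@H](CO)[C@H:7]2[CH:5]=[CH:2][C@@H:6]1[N:9]=[N:4]2>>C[C@@H]1[C@@H](CO)[CH:7]=[CH:5][CH:2]=[CH:6]1.[N:9]#[N:4]`

`C[C@@H]1[C@@H](C)[C@H:7]2[CH:5]=[CH:2][C@@H:6]1[N:9]=[N:4]2>>C[C@@H]1[C@@H](C)[CH:7]=[CH:5][CH:2]=[CH:6]1.[N:9]#[N:4]`

Each of the two reactions drawn here, read from left to right, is a retro-Diels-Alder loss of dinitrogen from the bridged adduct of an azine and an alkene or allene.

One change between the two structures: the hydroxymethyl member carries a hydroxymethyl group where the methyl member carries a methyl group. Everything else in the drawing is shared. Each reactant is a bridged bicycle with C6 and C7 as its bridgeheads. Three two-atom links join them: the nitrogen pair N9-N4, the alkene carbons C2 and C5, and two saturated ring carbons. Of those two saturated carbons, the one bonded to C6 bears a methyl group in both members. The one bonded to C7 bears the changed group. So the changed group sits next to a reacting atom, on the ring neighbour of C7, and its own atoms take part in none of the bond changes.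

In both members C6-N9 and N4-C7 break, and no bond forms between atoms that were apart. C5-C2 drops to a single bond, C6-C2 rises to a double bond, and C7-C5 rises to a double bond as well. N9-N4 rises to a triple bond, and that pair leaves as dinitrogen. The other product is a cyclohexadiene, a ring of six carbons. Its two saturated carbons keep their substituents: a methyl and a hydroxymethyl group in the hydroxymethyl member, two methyl groups in the methyl member.

The barriers are given in electronic energy, all of them at B3LYP-D3(BJ)/def2-SVP; the energies in both media rest on the geometries optimised in the gas phase; at 1.0 kcal/mol or less a gap counts as too close to call; for either member a barrier is the height above the reactant at its lowest located minimum.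

In the gas phase the barrier is 8.0 kcal/mol for the hydroxymethyl member and 6.8 kcal/mol for the methyl member: the methyl member has the lower barrier, by 1.2 kcal/mol.

The hydroxymethyl member's barrier stands at 8.9 kcal/mol and the methyl member's at 8.8 kcal/mol in a conductor-like polarizable continuum model of acetonitrile: the two lie 0.1 kcal/mol apart, too close to call.

The barriers move by +0.9 kcal/mol for the hydroxymethyl member and by +2.0 kcal/mol for the methyl member between the gas phase and the conductor-like model of acetonitrile; with its sign, as the methyl member's barrier less the hydroxymethyl member's, the gap reads -1.2 kcal/mol and then -0.1 kcal/mol: a move of 1.1 kcal/mol.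

With 416 pairs of 385 reactions of this class counted, the median size of a barrier's move is 1.7 kcal/mol, that of a gap's move 0.1 kcal/mol; 0.3 kcal/mol or less is the move of eight gaps in ten; where the gap is called in the gas phase, in 71 pairs, the order holds in the conductor-like model of acetonitrile in 44, turns in none and is too close to call in 27; the class's count takes in this pair too.

With a further pair of the class in view, the gap in the conductor-like model of acetonitrile is estimated as the gap in the gas phase, plus or minus 0.3 kcal/mol in eight cases of ten; against a gap's 0.1 kcal/mol, a barrier's own median move is 1.7 kcal/mol: twice as much or more; these numbers are on the change of medium alone, not on how true the continuum model is.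

The gap of this pair moves by 1.1 kcal/mol, which lies beyond the 0.3 kcal/mol that covers eight cases of ten; the order of the two is called in the gas phase and too close to call in the conductor-like model of acetonitrile.

How often such an estimate holds was counted on some computed cases of the class; for further cases it may hold less often.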